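What happens in `c12c(OC)cc(-c3ccccc3)c(c1oc1c2[c:9]c(c2OC(C=Cc21)(C)C)OC[CH:5]=[CH2:1])OC>>c12c(oc3c(OC)c(-c4ccccc4)cc(c31)OC)c1C=CC(Oc1c1[c:9]2[C@@H:5](CO1)[CH2:1])(C)C`, and how high is its barrier?

Let us read the drawn reactant carefully. C9 is the ring carbon that bears the radical. One ring neighbour of C9 carries the oxygen of the allyl ether, and the other is a ring junction carbon. That oxygen is joined to a methylene group, which is joined to C5, the inner alkene carbon. C1 is the terminal alkene carbon. In this step C5-C9 forms as the new bond. C1-C5 turns into a single bond, and the product carries its radical on C1. The change drawn is a closure of a five-membered ring by an aryl radical at an allyl group.

Now for what one might predict from these structures. The forecaster reasoned that aryl radicals were among the most reactive carbon radicals. It expected the chief cost to be freezing the rotations of the oxygen-methylene and methylene-vinyl bonds. It expected the short tether to keep the barrier a little above that of an untethered addition. The forecaster reasoned that a strongly exothermic step should have an early transition state. It expected the tether to pull C5-C9 slightly below the distance of an intermolecular addition.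

Let us look at the saddle point. The optimised structure shows a C5-C9 length of 2.29 Å in the transition state, with C1-C5 measuring 1.35 Å in the transition state. The reactant has C1-C5 at 1.32 Å at the reactant end of the path. The product has C5-C9 at 1.52 Å at the path's product end, with C1-C5 at 1.49 Å in the path's last minimum. The blind guess of 2.28 Å for C5-C9 at the saddle point is 0.01 Å shorter than the calculated value.

Next comes the question of height. Note that the zero is the path's first minimum, in gas-phase free energy (298 K and 1 atm, Grimme's treatment of low modes). OrbMol v2 (a neural network potential) supplied the structures and energies. The computation returns a barrier of 3.1 kcal/mol. The blind guess of 6.5 kcal/mol for the barrier lies 3.4 kcal/mol over the calculated value. The barrier rests on one initial conformer.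

And the energy balance of the whole step? The closure has a reaction energy that comes to -33.4 kcal/mol between the minima at either end. The potential stands in for ωB97M-V with def2-TZVPD.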